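For `COC(=O)[C@@H:4]([CH3:2])[O:5][C:1](SC)=[S:6]>>COC(=O)[CH:4]=[CH2:2].CS[C:1](=[O:5])[SH:6]`, what does it take to make H2-S6 and to break H2-C2 and C4-O5, and what barrier does the step carry? As drawn, from left to right, this step is a Chugaev elimination.

The single reactant is `COC(=O)[C@@H:4]([CH3:2])[O:5][C:1](=[S:6])SC`. C4 is a stereocentre bearing one hydrogen, the methyl carbon C2, the methyl ester group and O5. O5 links C4 to C1, and C1 bears the thione sulfur S6 and a methylthio group. H2 is one of the three hydrogens on C2. It passes from C2 to S6, and O5 parts from C4 in the same step. At the saddle point the reacting atoms form a ring of six atoms, and the ester carbonyl group is s-cis to the forming C2-C4 double bond. The products are `[CH2:2]=[CH:4]C(=O)OC` and `CS[C:1](=[O:5])[SH:6]`. In the first, C2-C4 rises to a double bond, with C2 now a methylene end and C4 bearing the ester group and one hydrogen. In the second, O5-C1 rises to a double bond, C1-S6 drops to a single bond, and S6 bears the former H2.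

Geometries from B3LYP-D3(BJ)/def2-SVP; on them electronic energies in the gas phase, barriers from the reactant at its lowest located minimum. This step's barrier is 37.9 kcal/mol at B3LYP-D3(BJ)/def2-SVP and 36.7 kcal/mol at B3LYP-D3(BJ)/def2-TZVP: it moves by -1.2 kcal/mol. Its class, 105 steps computed alike, has a median of -1.6 kcal/mol for that change, with eight of ten from -2.3 kcal/mol to -1.0 kcal/mol: this step lies inside that span. A next step of this class computed alike: its barrier at B3LYP-D3(BJ)/def2-SVP plus the class's median, give or take 0.7 kcal/mol, is what to expect at B3LYP-D3(BJ)/def2-TZVP: it held in eight of ten or more of these steps. With nothing added this step's barriers at B3LYP-D3(BJ)/def2-SVP and at B3LYP-D3(BJ)/def2-TZVP lie 1.2 kcal/mol apart; the sum with the median, 36.3 kcal/mol, is 0.4 kcal/mol off, within the allowance. This step is itself among the 105 steps counted. B3LYP-D3(BJ)/def2-TZVP puts this step's barrier too low: on the same geometries ωB97M-V/def2-TZVP gives 45.6 kcal/mol.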